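Question: for the ring closure `C/[N:2]=[C:1](C)/[CH:4]=[CH:8]\N>>C[N:2]1[C@H:8](N)[CH:4]=[C:1]1C`, how high is the barrier at each of three levels of theory when one set of optimised structures is used throughout?

The bonds change in a ring of four atoms at the saddle point: N2, C1, C4 and C8. In the reactant `C/[N:2]=[C:1](C)/[CH:4]=[CH:8]\N` these atoms make an open chain. N2 carries a methyl group and is doubly bonded to C1, which carries a methyl group of its own. C1 is singly bonded to C4, and C4 is doubly bonded to C8, the carbon that bears the amino group. The two ends of the chain, N2 and C8, are unbonded in the reactant.

In the product `C[N:2]1[C@H:8](N)[CH:4]=[C:1]1C` the chain has closed. C8-N2 forms as the one new bond. C4-C8 drops to a single bond, C1-C4 rises to a double bond, and C1-N2 drops to a single bond. No bond breaks outright, and every substituent stays on the atom where it began. C8 becomes a carbon with four different neighbours: N2, C4, the amino nitrogen and a hydrogen.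

Three questions are open. How high is the barrier at the level that produced the structures? What do the other two levels give as single points on those same structures? By how much does each of them move the number?

The convention comes before any energy: the level is B3LYP-D3(BJ)/def2-SVP in the gas phase and the energies are given in electronic energy, unless something else is named; a barrier is counted from the minimum at the reactant end of the path.

For the barriers, the calculation finds that with the saddle point and the minima on both sides kept as optimised at B3LYP-D3(BJ)/def2-SVP, the barrier in electronic energy above the minimum at the reactant end of the path in the gas phase comes to 52.2 kcal/mol at B3LYP/def2-SVP, 51.4 kcal/mol at ωB97M-V/def2-TZVP and 52.0 kcal/mol at B3LYP-D3(BJ)/def2-SVP.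

The reaction energies belong to a separate question: where does the closed product lie against the open chain? At the structures' own level the calculation gives a reaction energy of 29.2 kcal/mol in electronic energy between the minima at the two ends of the path at B3LYP-D3(BJ)/def2-SVP in the gas phase. The same functional with the dispersion term removed gives a reaction energy of 29.2 kcal/mol in electronic energy between the minima at the two ends of the path at B3LYP/def2-SVP//B3LYP-D3(BJ)/def2-SVP in the gas phase. The remaining level gives a reaction energy of 24.1 kcal/mol in electronic energy between the minima at the two ends of the path at ωB97M-V/def2-TZVP//B3LYP-D3(BJ)/def2-SVP in the gas phase.

Now the shifts of the barrier against the structures' own level, in that same order of levels. For the dispersion term, the calculation finds that at B3LYP-D3(BJ)/def2-SVP, in electronic energy, the D3(BJ) dispersion term moves the barrier, counted from the minimum at the reactant end of the path, by 0.2 kcal/mol, which counts as about the same. For the change of functional and basis set, going from B3LYP-D3(BJ)/def2-SVP to ωB97M-V/def2-TZVP//B3LYP-D3(BJ)/def2-SVP, in electronic energy in the gas phase, moves the barrier, counted from the minimum at the reactant end of the path, by 0.6 kcal/mol, which counts as about the same.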